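Stand with me at the reactant end, where every bond is still as drawn. You have two molecules. One is `C1CC([CH:10]=[CH2:3])C1`, a four-membered carbon ring that carries a vinyl group, with C10 attached to the ring and C3 as the methylene end. The other is `C[C:4](=[O:9])[O:6][OH:2]`, a peracid in which O2 bears H2 and is bonded to O6, while O6 is bonded to the carbonyl carbon C4, whose double-bonded oxygen is O9. The products are `C1CC([C@H:10]2[CH2:3][O:2]2)C1` and `C[C:4]([OH:9])=[O:6]`.

What must happen to get there? Read it off the drawings. O2 ends up in a three-membered ring with both alkene carbons, so C3-O2 forms and C10-O2 forms. O2 leaves the peracid, so O2-O6 breaks. H2 changes its oxygen: O2-H2 breaks and H2-O9 forms. C3-C10 drops to a single bond. In the acid that is left, the oxygen that was double-bonded now carries the hydrogen, as C4-O9 drops to a single bond and C4-O6 rises to a double bond.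

That gives you the questions. Do the changes at oxygen and the move of the hydrogen come one after the other? Where on the way does the transition state lie? How high is it?

Two conventions, then we walk. For the bonds, by bond order is meant the Wiberg bond order in the IAO basis. For the energies, what follows is electronic energy at B3LYP-D3(BJ)/def2-SVP in the gas phase wherever nothing else is named, with each barrier counted from the complex of the two partners.

Look now at the five distances around O2 and H2 near the start of the stretch. In the calculation, 3% into the stretch of the path in which the bonds change, the electronic energy at B3LYP-D3(BJ)/def2-SVP in the gas phase stands at 8.8 kcal/mol above the complex of the two partners; C3-O2 is 2.42 Å long (bond order 0.06), C10-O2 is 2.45 Å long (0.05), H2-O9 is 1.73 Å long (0.10), O2-H2 is 0.99 Å long (0.74), O2-O6 is 1.49 Å long (0.90).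

Where does the top come? The computed path answers that the transition state lies at 42% of the stretch of the path in which the bonds change. How high is it? The climb comes out as a barrier of 17.9 kcal/mol in electronic energy above the complex of the two partners at B3LYP-D3(BJ)/def2-SVP in the gas phase. On the same geometries a second method yields a barrier of 26.7 kcal/mol in electronic energy above the complex of the two partners at ωB97M-V/def2-TZVP//B3LYP-D3(BJ)/def2-SVP in the gas phase.

Is the hydrogen already on the move at that top? Compare the peroxide bond with the bond that holds H2: at the transition state, O2-O6 is further along than O2-H2.

Go on past the top and keep your eye on two things, the gap between the two peroxide oxygens and the place of H2 between its two oxygens. On the product side, 78% into the stretch of the path in which the bonds change, the electronic energy at B3LYP-D3(BJ)/def2-SVP in the gas phase stands at 4.1 kcal/mol above the complex of the two partners; C3-O2 is 1.70 Å long (bond order 0.73), C10-O2 is 1.81 Å long (0.62), H2-O9 is 1.42 Å long (0.34), O2-H2 is 1.15 Å long (0.52), O2-O6 is 2.15 Å long (0.13).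

Now the question of sequence. For the peroxide bond and the old bond to hydrogen, along the path O2-H2 lags behind O2-O6. What about the new bond at the methylene end? Here along the path C3-O2 changes before H2-O9. And the two bonds to H2 themselves? The answer for that pair is that along the path H2-O9 and O2-H2 change together.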